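`C=[C:8](C)[C:7](=O)[NH:9]CN`

Three bonds have to be made or broken here, C8-H9, N9-H9 and C7-C8, and a fourth, N9-C7, has to change its order: `C=[C:8](C)[C:7](=O)[NH:9]CN>>NC[N:9]=[C:7]=O.C=[CH:8]C`. A class means here the same pattern of bonds that form, break or change their order, between the same elements; its members are steps of two public data sets, computed anew. The starting material, `C=[C:8](C)[C:7](=O)[NH:9]CN`, is one neutral molecule, a secondary amide of methacrylic acid. Its carbonyl carbon C7 carries the oxygen, the amide nitrogen N9 and the alkene carbon C8. C8 in turn bears a methyl group and a double bond to a methylene end, and it has no hydrogen of its own. N9 carries H9, C7 and an aminomethyl group, whose terminal nitrogen is a free primary amine with two hydrogens of its own that take no part in the change. The step has two jobs: the transfer of one hydrogen and the loss of one carbon-carbon bond. N9-H9 breaks and C8-H9 forms, with H9 passing from the nitrogen to the alkene carbon. C7-C8 breaks in the same step, which parts the carbonyl carbon from the alkene. N9-C7 rises to a double bond. As drawn, the methyl group, the methylene end, the carbonyl oxygen and the aminomethyl group all stay on the atoms that hold them. At the saddle point the reacting atoms C8, C7, N9 and H9 form a ring of four atoms. One molecule goes in and two come out. In the isocyanate `NC[N:9]=[C:7]=O`, C7 now bears N9 and the oxygen through two double bonds, and C8 bears the former H9 in place of C7 in propene `C=CC`. Counted from the minimum at the reactant end of the path: electronic energies, gas phase, geometries from B3LYP-D3(BJ)/def2-SVP throughout. Between M06-2X/def2-TZVP and ωB97M-V/def2-TZVP this step's barrier moves by -0.8 kcal/mol: from 82.1 kcal/mol to 81.3 kcal/mol. The class's own record, 175 steps computed alike: a median move of -0.5 kcal/mol, eight of ten from -2.0 kcal/mol to +0.7 kcal/mol: this step lies inside that span. Between M06-2X/def2-TZVP and ωB97M-V/def2-TZVP the class's median move is small, -0.5 kcal/mol: on a next step of this class computed alike it is the allowance that counts: 1.5 kcal/mol around the barrier at M06-2X/def2-TZVP with the median added, as in eight of ten or more of these steps. This step's own sum, 81.6 kcal/mol, misses its barrier at ωB97M-V/def2-TZVP by 0.3 kcal/mol: within the allowance; with nothing added the two barriers lie 0.8 kcal/mol apart; this step is itself among the 175 steps counted.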